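`C[Si:1](C)(C)[N:3]1C[C@H](C=O)[C:6]1=[O:9]`

The bond to be made is Si1-O9 and the bond to be broken is Si1-N3, in the reaction `C[Si:1](C)(C)[N:3]1C[C@H](C=O)[C:6]1=[O:9]>>C[Si:1](C)(C)[O:9][C:6]1=[N:3]C[C@@H]1C=O`. The step drawn here, read from left to right, is a 1,3-shift of a silyl group from nitrogen to oxygen.

What is the reactant? It is a four-membered lactam, and its ring is built from N3, a methylene carbon, a methine carbon and C6. The methine carbon carries a formyl group and stands between the methylene carbon and C6.

What sits at the reacting atoms? Si1 bears three methyl groups, and its fourth bond goes to N3. N3 has three neighbours: Si1, the ring methylene carbon and C6. C6 is the carbonyl carbon of the lactam, bonded to N3, to the methine carbon and to O9, which has no other neighbour.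

What is new in the product? The trimethylsilyl group stands on O9, and C6-O9 drops to a single bond. N3-C6 rises to a double bond inside the ring, and N3 now bears no group outside that ring.

Electronic energies in the gas phase, barriers from the reactant at its lowest located minimum; both levels on geometries from B3LYP-D3(BJ)/def2-SVP. At B3LYP-D3(BJ)/def2-SVP this step's barrier is 40.8 kcal/mol, at B3LYP-D3(BJ)/def2-TZVP 40.5 kcal/mol: a move by -0.3 kcal/mol. In its class, 185 steps computed alike, the same change comes to -0.5 kcal/mol in the median and to between -0.9 kcal/mol and -0.2 kcal/mol in eight of ten: this step lies inside that span. For a next step of this class computed alike, add the class's median to its barrier at B3LYP-D3(BJ)/def2-SVP and allow 0.4 kcal/mol either way for the barrier at B3LYP-D3(BJ)/def2-TZVP: of the steps counted, eight of ten or more bear that out. Left as it stands, this step's 40.8 kcal/mol at B3LYP-D3(BJ)/def2-SVP lies 0.3 kcal/mol from its barrier at B3LYP-D3(BJ)/def2-TZVP; with the median added the sum reads 40.3 kcal/mol and misses by 0.2 kcal/mol: within the allowance. This step is itself among the 185 steps counted.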